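Start with what you can read off the drawing, `O=[CH:6][NH:1]C[C:8](O)=[CH2:2]>>O=[CH:6][CH2:2][C:8]1(O)C[NH:1]1`: a formyl group sits on N1, and a hydroxyl group sits on C8, right beside the terminal methylene C2. This step is classed by the bonds that change in it: a carbon-carbon bond forms, a carbon-nitrogen bond forms, a carbon-nitrogen bond breaks and a carbon-carbon double bond becomes a single bond; the other members are steps that start from one molecule, taken from two public data sets and computed anew, that share this pattern. In the steps of one class the same bonds change and the same ones share an atom; the members have at most 10 non-hydrogen atoms.

What is your starting molecule? It is `[CH2:2]=[C:8](O)C[NH:1][CH:6]=O`, an enol and a formamide in one chain: N1 carries the formyl carbon C6 and one hydrogen, and a methylene links N1 to C8. C8 is doubly bonded to C2, the open end of the chain. What has to happen between these atoms? The formyl carbon has to part from the nitrogen and attach to the methylene end of the double bond: N1-C6 breaks and C6-C2 forms. N1 takes C8 as its new partner, and N1-C8 forms. C8-C2 drops to a single bond. Which atoms make up the saddle point's reacting core? N1, C6, C2 and C8 form a ring of four atoms there. And what do you get? The product is `O=[CH:6][CH2:2][C:8]1(O)C[NH:1]1`, with a new three-membered ring of one nitrogen and two carbons. Its ring carbon C8 bears the hydroxyl group, N1 and C2, and C2 is now a methylene between C8 and the aldehyde carbon C6.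

Geometries from B3LYP-D3(BJ)/def2-SVP; on them electronic energies in the gas phase, barriers from the minimum at the reactant end of the path. The barrier of this step: 69.9 kcal/mol at M06-2X/def2-TZVP; 68.5 kcal/mol at ωB97M-V/def2-TZVP; the move, -1.4 kcal/mol. For that change the class's median is -1.1 kcal/mol over 182 steps computed alike; eight of ten lie between -2.2 kcal/mol and -0.2 kcal/mol; this step lies inside that span. Take the barrier at M06-2X/def2-TZVP of a next step computed alike and add the median of its class; the barrier at ωB97M-V/def2-TZVP should lie within 1.1 kcal/mol of that: it held in eight of ten or more of these steps. Two distances for this step: 1.4 kcal/mol between its barriers at M06-2X/def2-TZVP and at ωB97M-V/def2-TZVP as they stand, 0.3 kcal/mol once the median is added (68.8 kcal/mol): the latter is within the allowance. The 182 steps counted include this step.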